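Start with the bonds, and read them off the reaction as drawn: `C(Oc1[c:8]cc(cc1N(C)CCCN1CCN(CC1)C(c1ccccc1)c1ccccc1)C)[CH:4]=[CH2:9]>>c1cccc(C(c2ccccc2)N2CCN(CCCN(C)c3c4[c:8]([C@@H:4](CO4)[CH2:9])cc(C)c3)CC2)c1`. C4-C8 is the new bond. C9-C4 becomes a single bond. Now, what sits on those atoms? C8 is the ring carbon drawn as the radical; it carries no hydrogen, and its neighbour in the ring bears the allyl oxygen. C4 is the inner carbon of the allyl double bond, with one hydrogen, and it joins the oxygen through a methylene group. C9 is the terminal methylene, and in the product it is the radical centre. Elsewhere on the ring you find a methyl group and a tertiary amine nitrogen, whose chain of three methylene groups runs to a piperazine bearing a diphenylmethyl group. The reaction is a five-membered ring closure by an aryl radical onto an allyl group.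

So you have two questions. How long is the forming bond in the transition state, and what has happened to the double bond there? The computed structure has C4-C8 at 2.33 Å at the transition state, with C9-C4 measuring 1.34 Å at the transition state. Set that beside a C9-C4 separation of 1.32 Å at the path's reactant end. The finished ring shows C4-C8 measuring 1.52 Å at the path's end, beside C9-C4 at 1.48 Å at the product end.

How high is the climb? For the energies, gas-phase free energy (low modes after Grimme, 1 atm and 298 K) is meant, counted from the path's first minimum. Energies and structures were taken from OrbMol v2, a neural network potential. The calculation gives the step a barrier of 2.7 kcal/mol. And where does the step finish? The computed step carries a -34.7 kcal/mol reaction energy between the minima at either end. The barrier is that of one initial conformer. The potential aims to copy ωB97M-V with def2-TZVPD.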